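Start with what is drawn, here for the chloro member: `C/[N+:3]([CH2-:2])=[CH:1]/c1ccc(F)cc1.Cl[C:7]#[CH:5]>>C[N:3]1[CH2:2][CH:5]=[C:7](Cl)[C@H:1]1c1ccc(F)cc1`. The ylide `[CH2-:2]/[N+:3](C)=[CH:1]\c1ccc(F)cc1` has three atoms at work. C1 carries a hydrogen and the fluorophenyl ring, N3 in the middle carries a methyl group, and C2 is a plain methylene end. The alkyne has one bare end, C5 with its hydrogen, and one end that carries the group we are changing, C7. In `[CH:5]#[C:7]Cl` that group is chlorine, and in `[CH:5]#[C:7]C` it is methyl. The change sits directly on an atom that gains a bond. Two bonds form, C1-C7 and C2-C5, and the ylide is the same in both reactions. The product is a five-membered ring with one nitrogen and one carbon-carbon double bond.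

From the structures alone, the forecaster reasoned that the ylide would push electrons into the empty orbital of the alkyne. It expected chlorine to pull on the triple bond and make it a better acceptor, while it thought methyl would do the opposite. The forecaster concluded that the chloro member would have the lower barrier, and it guessed a figure for the gap between the two.

Here the level is ωB97M-V/def2-TZVP//B3LYP-D3(BJ)/def2-SVP in the gas phase, energies are told in electronic energy and a barrier is measured from the separated molecules, save where something else is named. On the direction of the change, the blind forecast that the chloro member would have the lower barrier holds: the barrier in electronic energy above the separated molecules at ωB97M-V/def2-TZVP//B3LYP-D3(BJ)/def2-SVP in the gas phase for the chloro member, 1.0 kcal/mol, is lower than that for the methyl member, 3.9 kcal/mol. The blind forecast of 3.0 kcal/mol for the gap by which the chloro member would lie below the other, both barriers taken in electronic energy above the separated molecules at ωB97M-V/def2-TZVP//B3LYP-D3(BJ)/def2-SVP in the gas phase, came out 0.1 kcal/mol too large, which counts as a hit. Set side by side, the barrier in electronic energy above the separated molecules at ωB97M-V/def2-TZVP//B3LYP-D3(BJ)/def2-SVP in the gas phase of the methyl member lies 2.9 kcal/mol above that of the chloro member.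

With the barriers in hand, the transition states come next, bond by bond. Charges are IAO charges and bond orders are Wiberg bond orders in the IAO basis, at B3LYP-D3(BJ)/def2-SVP. The group sits on C7. The next bond to ask about is C1-C7, the new bond at that carbon. The calculation finds that C1-C7 at the transition state of the chloro member, 2.55 Å, is shorter than that bond at the transition state of the methyl member, 2.61 Å. Over at the bare end of the alkyne, C2-C5 is the new bond to check: C2-C5 at the transition state of the methyl member, 2.32 Å, is shorter than that bond at the transition state of the chloro member, 2.51 Å.

Each member can then be read on its own. In the chloro member, C2-C5 at the transition state of the chloro member, 2.51 Å, is shorter than C1-C7, 2.55 Å, and C2-C5 and C1-C7 are about equally far along at the transition state of the chloro member. For the methyl member, C1-C7 at the transition state of the methyl member, 2.61 Å, is longer than C2-C5, 2.32 Å. The transition state is early in both members.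

Charge is the next thing to check on the carbons that make the new bonds. On the substituted carbon of the alkyne, the charge on C7 at the transition state of the chloro member, -0.14 e, is more negative than that at the transition state of the methyl member, -0.05 e. On the methylene end of the ylide, the charge on C2 at the transition state of the chloro member, -0.28 e, is more negative than that at the transition state of the methyl member, -0.25 e. The two members are about the same in the charge on C1 and the charge on C5, all at the transition state.

The step ends in the ring, `CN1CC=C(Cl)[C@H]1c1ccc(F)cc1` from the chloro member and `CC1=CCN(C)[C@H]1c1ccc(F)cc1` from the methyl member. Comparing the two ends of the path, the reaction energy in electronic energy between the separate, relaxed molecules of the two sides at ωB97M-V/def2-TZVP//B3LYP-D3(BJ)/def2-SVP in the gas phase for the chloro member, -94.0 kcal/mol, is lower than that for the methyl member, -85.7 kcal/mol. The method behind the geometries gives its own pair of barriers: the barrier in electronic energy above the separated molecules at B3LYP-D3(BJ)/def2-SVP in the gas phase for the methyl member, 1.2 kcal/mol, is higher than that for the chloro member, -1.3 kcal/mol.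

How does the barrier go with the C2-C5 distance at the transition state in this pair? In this pair the lower barrier in electronic energy above the separated molecules at ωB97M-V/def2-TZVP//B3LYP-D3(BJ)/def2-SVP in the gas phase goes with the longer C2-C5 distance at the transition state.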